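Which lactone has the lower barrier when `O=[C:1]=[CH:4]Br` meets `[O:3]=[CH:2]C1OCCO1`, the trans one or the cis one?

Good question, and the way in is to look at what sits on each reacting atom before thinking of any energy. In the first molecule, the one with the two cumulated double bonds, the central carbon C1 carries the ketene oxygen and has C4 as its only other neighbour. C4 is the end carbon, and it carries a bromine atom and a hydrogen. In the second molecule the aldehyde carbon C2 carries a hydrogen, its oxygen O3 and a dioxolane ring, joined through the ring carbon that stands between the two ring oxygens. O3 has no other neighbour. The bromine and the dioxolane ring will therefore end up on neighbouring atoms of the product ring.

Now write out the whole change: `O=[C:1]=[CH:4]Br.C1COC([CH:2]=[O:3])O1>>O=[C:1]1[C@H:4](Br)[C@@H:2](C2OCCO2)[O:3]1`. The new bonds are C4-C2 and C1-O3. The bond C4-C1 drops to a single bond, and C2-O3 drops to a single bond. What comes out is a four-membered lactone.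

Here is the fork. The bonds are the same on both paths, and only the stereochemistry differs. One path goes to the trans lactone `O=[C:1]1[O:3][C@H:2](C2OCCO2)[C@H:4]1Br`, the other to the cis lactone `O=[C:1]1[O:3][C@@H:2](C2OCCO2)[C@H:4]1Br`. The two drawings differ in the configuration at C2. Those names compare the bromine on C4 with the dioxolane ring on C2.

What should one expect from the structures alone? The forecaster reasoned that the aldehyde oxygen would reach toward C1 as the reaction began. It reasoned that the ketene end would rotate as the second bond closed. The dioxolane ring should point away from the ketene oxygen on the approach to the cis lactone. The trans approach would set that ring near the ketene oxygen, with some lone-pair repulsion. The forecaster expected that the cis lactone path would have the lower barrier.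

What follows is electronic energy at ωB97M-V/def2-TZVP on geometries from B3LYP-D3(BJ)/def2-SVP in the gas phase wherever nothing else is named, with each barrier counted from the separated molecules. On the height of the two barriers, the blind forecast that the cis lactone path would have the lower barrier does not hold: the barrier in electronic energy above the separated molecules at ωB97M-V/def2-TZVP//B3LYP-D3(BJ)/def2-SVP in the gas phase on the cis lactone path, 16.6 kcal/mol, and that on the trans lactone path, 15.7 kcal/mol, are about the same. As a single gap, the barrier in electronic energy above the separated molecules at ωB97M-V/def2-TZVP//B3LYP-D3(BJ)/def2-SVP in the gas phase of the trans lactone path and that of the cis lactone path lie 0.9 kcal/mol apart, which counts as about the same. The trans lactone path and the cis lactone path lie too close to name a winner.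

Next come the transition states themselves. Bond orders are Wiberg bond orders in the IAO basis, at B3LYP-D3(BJ)/def2-SVP. Each of them holds C4-C2 and C1-O3 in the making, and the questions are what those two distances come to and how the change in bond order is shared between them. The two paths are about the same in the C4-C2 distance, the C1-O3 distance, the mean share of their change in bond order that the two forming bonds have made and the synchronicity, all at the transition state. As for where the saddle point lies, the transition state is early in both paths.

Look then at the finished rings, where the two products are different molecules built from the same atoms. The reaction energy in electronic energy between the separate, relaxed molecules of the two sides at ωB97M-V/def2-TZVP//B3LYP-D3(BJ)/def2-SVP in the gas phase on the cis lactone path, -40.2 kcal/mol, is higher than that on the trans lactone path, -42.2 kcal/mol.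

One last look goes to the same two barriers at the level used for the geometries. The barrier in electronic energy above the separated molecules at B3LYP-D3(BJ)/def2-SVP in the gas phase on the cis lactone path, 11.6 kcal/mol, and that on the trans lactone path, 11.3 kcal/mol, are about the same.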